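I start at the reactant end, with every bond still as drawn. The reaction is `O=C(C(F)(F)F)[C:8]1=[CH:6][C@H:1](c2ccccc2)[S:2](=O)(=O)[CH2:4]1>>O=C(C(F)(F)F)[C:8](/[CH:6]=[CH:1]\c1ccccc1)=[CH2:4].O=[S:2]=O`. As drawn, from left to right, this step is a cheletropic loss of sulfur dioxide from a 3-sulfolene to a diene.

I read the reactant. The ring has five members. Going round it, I meet C1, S2, C4, C8, C6, and then C1 again. S2 carries two oxygen atoms and is bonded to two carbons, C1 and C4. C1 carries a phenyl group and one hydrogen. C4 is a methylene carbon. C6 carries one hydrogen and is double-bonded to C8. C8 carries the ketone, whose carbonyl carbon bears the trifluoromethyl group.

Now I read the other side of the arrow. S2 leaves with both of its oxygen atoms. That settles the bonds that go: C1-S2 breaks, and C4-S2 breaks. The four carbons C1, C6, C8 and C4 stay joined as an open chain. C1-C6 rises to a double bond. C8-C4 rises to a double bond. C6-C8 drops to a single bond. The phenyl group stays on C1, and the ketone stays on C8.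

I write down what is open. How high is the climb? Where on the path does the transition state lie? Do C1-S2 and C4-S2 change together, or one after the other? Does the path have one stage or several?

I need a scale for the energies and one for the bonds. Barriers are counted from the minimum at the reactant end of the path; unless something else is named they are given in electronic energy, in the gas phase, at B3LYP-D3(BJ)/def2-SVP. Bond orders are Wiberg bond orders in the IAO basis.

I go straight to the top of the climb. There I look at S2 and its distance to each of its two carbon neighbours. 53% into the stretch of the path in which the bonds change, the electronic energy at B3LYP-D3(BJ)/def2-SVP in the gas phase stands at 18.1 kcal/mol above the minimum at the reactant end of the path; C1-S2 is 2.56 Å long (bond order 0.21), C4-S2 is 2.21 Å long (0.40). The climb comes out as an 18.1 kcal/mol barrier in electronic energy above the minimum at the reactant end of the path at B3LYP-D3(BJ)/def2-SVP in the gas phase. Beside it stands a 33.4 kcal/mol barrier in electronic energy above the minimum at the reactant end of the path at ωB97M-V/def2-TZVP//B3LYP-D3(BJ)/def2-SVP in the gas phase.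

Now I place that saddle point on the path. The transition state lies at 53% of the stretch of the path in which the bonds change. Judged by how far the bond changes have come, the transition state is central. That answers where it lies.

Next I set the two carbon-sulfur bonds against each other. At the transition state, C4-S2 is less advanced than C1-S2. I check each bond along the whole stretch. C1-S2 is half changed at 38% of the stretch of the path in which the bonds change, and C4-S2 is half changed at 56% of that stretch.

How many stages, then? The path runs in one stage.

Now I move to the end of the stretch. I look again at the distances from S2 to C1 and C4, and at the bond orders that remain. 100% into the stretch of the path in which the bonds change, the electronic energy at B3LYP-D3(BJ)/def2-SVP in the gas phase stands at 8.4 kcal/mol above the minimum at the reactant end of the path; C1-S2 is 2.99 Å long (bond order 0.03), C4-S2 is 2.79 Å long (0.06). At 100% of that stretch the path is not yet at its end: the energy there lies 6.4 kcal/mol above the minimum at the product end of the path. The step carries a reaction energy of 2.0 kcal/mol in electronic energy between the minima at the two ends of the path at B3LYP-D3(BJ)/def2-SVP in the gas phase. For steps of this kind the more reliable ωB97M-V/def2-TZVP puts the reaction energy about 13 kcal/mol higher than B3LYP-D3(BJ)/def2-SVP does, which would make it about +15 kcal/mol for this step.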